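`C[C:1](C[C:8](C)(C)[C:5](=O)O)=[CH2:3]`

The bonds C8-C1 and C5-C3 have to form and the bond C8-C5 has to break in the step `C[C:1](C[C:8](C)(C)[C:5](=O)O)=[CH2:3]>>C[C:1]1([CH2:3][C:5](=O)O)C[C:8]1(C)C`. What is called its class here: steps of two public data sets, computed anew, whose bonds form, break and change in order between the same elements and in the same pattern as this one's. The reactant is a neutral open-chain carboxylic acid of eight carbon atoms with one carbon-carbon double bond, between C1 and C3. C5 is the carboxyl carbon: it carries the carbonyl oxygen and the hydroxyl oxygen, and its one carbon neighbour is C8. C8 is a quaternary carbon that bears two methyl groups, the carboxyl group and an unlabelled methylene group. That methylene links C8 to C1. C1 is the inner carbon of the double bond; it bears a methyl group and the linking methylene. C3 is the methylene end of the double bond and has no substituent. Four atoms react: C1, C3, C5 and C8. At the saddle point they form a ring of four atoms. The carboxyl carbon C5 exchanges its bond to C8 for a bond to C3, and in the same step C1-C3 drops to a single bond. C8 and C1 are joined through the methylene, so the new bond C8-C1 closes a ring. The product is a cyclopropane, a neutral isomer of the reactant, with C1, C8 and the methylene as its three ring atoms. In it, C8 bears its two methyl groups, C1 bears its methyl group and C3, and C3 is a methylene that joins the ring to the carboxyl group. No hydrogen atom changes its carbon.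

The geometries come from B3LYP-D3(BJ)/def2-SVP; the barriers, electronic energies in the gas phase, count from the minimum at the reactant end of the path. This step's barrier is 83.7 kcal/mol at B3LYP/def2-SVP and 82.9 kcal/mol at B3LYP-D3(BJ)/def2-SVP: it moves by -0.8 kcal/mol. For that change the class's median is -0.5 kcal/mol over 256 steps computed alike; eight of ten lie between -1.8 kcal/mol and +0.2 kcal/mol; this step lies inside that span. The class's median move, -0.5 kcal/mol, is small: what counts on a next step of this class computed alike is the allowance: the barrier at B3LYP/def2-SVP with the median added came within 1.3 kcal/mol of the barrier at B3LYP-D3(BJ)/def2-SVP in eight of ten or more of these steps. On this step itself 83.7 kcal/mol with the median added gives 83.2 kcal/mol, 0.3 kcal/mol from the 82.9 kcal/mol at B3LYP-D3(BJ)/def2-SVP: within that allowance; without the median added the miss is 0.8 kcal/mol; this step is itself among the 256 steps counted.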